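Question: in the reaction `c1ccc([S:7][O:8][CH2:9][C:1]#[C:6]C2CCC2)cc1>>c1ccc([S@@:7]([C:6](C2CCC2)=[C:1]=[CH2:9])=[O:8])cc1`, which bonds are new on the product side, which are gone, and what sits at the reacting atoms?

On the left, a phenyl ring sits on S7 and a cyclobutyl group sits on C6. C9 is a methylene carbon with two hydrogens, bonded to O8 and to C1. Neither C1 nor C6 bears a hydrogen. As drawn, from left to right, this step is a [2,3]-sigmatropic rearrangement of a propargylic sulfenate to an allenyl sulfoxide.

The left-hand molecule is an open chain: the phenyl-bearing sulfur S7 is singly bonded to O8, O8 is singly bonded to C9, C9 is singly bonded to C1, and C1 is triply bonded to C6, the alkyne carbon that bears the cyclobutyl group. The right-hand molecule is an allene with C1 at its centre, double bonds to C9 and C6 on either side. Its C9 end is a bare methylene, and its C6 end bears two groups, the cyclobutyl group and the sulfinyl sulfur S7.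

The new bond is C6-S7: it forms between the sulfur and the alkyne carbon that bears the cyclobutyl group. C9-O8 breaks, and the methylene carbon C9 ends up bonded to carbon and hydrogen alone. O8-S7 rises to a double bond, and O8 is a terminal oxygen on the right. C1-C9 rises to a double bond. C6-C1, a triple bond on the left, is a double bond on the right. S7 has three drawn neighbours on the right, the phenyl ring, O8 and C6, and the drawing gives it one defined configuration.

All energies are electronic energies in the gas phase; by reaction energy is meant the difference between the reactant and the product, each at its lowest located minimum; the two levels differ in how the energy is computed, not in the structures: the geometries are those of B3LYP-D3(BJ)/def2-SVP. This step's reaction energy reads 7.6 kcal/mol at B3LYP-D3(BJ)/def2-SVP and -3.9 kcal/mol at B3LYP-D3(BJ)/def2-TZVP; the shift is -11.5 kcal/mol; the reaction energy's sign turns between the two levels. For this class (89 counted steps), the shift has a median of -11.8 kcal/mol, eight of ten from -12.8 kcal/mol to -11.3 kcal/mol; this step, one of those counted, lies inside that span. On a further step of the class, take 11.8 kcal/mol off the value at B3LYP-D3(BJ)/def2-SVP, and the result estimates that step's reaction energy at B3LYP-D3(BJ)/def2-TZVP, allowing 1.0 kcal/mol (how far that span reaches from its median); that margin is on the change of level alone. For this step the rule yields 7.6 kcal/mol less 11.8 kcal/mol, that is -4.2 kcal/mol; the calculation at B3LYP-D3(BJ)/def2-TZVP has -3.9 kcal/mol, a gap of 0.3 kcal/mol, inside the margin.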